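The forecaster had the drawn structures and the list of changing bonds in front of it, and it had no number of the calculation. The step as drawn is `CC(=O)[C:5](C)([CH:2]=O)[CH2:8][CH2:4]C>>CC(=O)[C:5](C)=[CH2:8].C[CH2:4][CH:2]=O`. In the reactant, C5 is a quaternary carbon that bears a methyl group, an acetyl group, the formyl carbon C2 and the methylene C8. C8 is joined to the methylene C4, and C4 carries the terminal methyl group of the chain. Reading across the arrow, C2-C5 and C4-C8 break and C4-C2 forms, and the bond between C5 and C8 rises to a double bond. The formyl carbon thus passes from C5 to C4 while the chain is severed between C8 and C4. C5 keeps its methyl and acetyl groups, and C4 keeps its methyl group. The products are `C=C(C)C(C)=O` and `CCC=O`. At the transition state the reacting atoms form a ring of four atoms.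

The forecaster reasoned that a suprafacial four-centre shift of carbon between two carbons would have no favourable orbital topology and would therefore be costly. The substituents were expected to give some relief. Any radical character at C5 should be stabilised by the adjacent ketone carbonyl and by the two alkyl groups. The double bond between C5 and C8 should be conjugated with the ketone, and that should pass some of the product's stabilisation on to the transition state. The carbonyl pi system at C2 might accept electron density and so soften the forbidden character somewhat. The forecaster concluded that the barrier would lie somewhat under that of a bare hydrocarbon analogue. Both C4-C2 and C4-C8 should be stretched at the transition state. The forecaster reasoned that C4-C8 would be the longer of the two because both of its partners should still be tetrahedral. The forecaster pictured two bonds partly broken, one partly formed and the pi bond between C5 and C8 partly developed, and it concluded that the transition state should sit centrally along the path.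

Energies come next. Unless something else is named, an energy here is an electronic energy at M06-2X/def2-TZVP on geometries from B3LYP-D3(BJ)/def2-SVP in the gas phase, and a barrier is counted from the minimum at the reactant end of the path. Between the two ends of the path stands a reaction energy of 11.9 kcal/mol in electronic energy between the minima at the two ends of the path at M06-2X/def2-TZVP//B3LYP-D3(BJ)/def2-SVP in the gas phase. The climb to the saddle point comes out as a barrier of 83.7 kcal/mol in electronic energy above the minimum at the reactant end of the path at M06-2X/def2-TZVP//B3LYP-D3(BJ)/def2-SVP in the gas phase. The blind forecast of 62.0 kcal/mol for the barrier in electronic energy above the minimum at the reactant end of the path at M06-2X/def2-TZVP//B3LYP-D3(BJ)/def2-SVP in the gas phase lies 21.7 kcal/mol under the calculated value.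

The saddle point itself has a single imaginary frequency of 803i cm-1, and the path has a single stage. The starting geometry has C4-C8 at 1.54 Å at the reactant end of the path and C2-C5 at 1.53 Å. The new bond appears as C4-C2 at 1.50 Å at the product end of the path. For this new bond, the saddle-point geometry has C4-C2 at 2.05 Å at the transition state. The forecast of 2.10 Å for C4-C2 is 0.05 Å longer than the calculated value and counts as a hit. Turning to the other bond at C4, the optimised structure has C4-C8 at 2.26 Å; the forecast of 2.15 Å for C4-C8 is 0.11 Å shorter than the calculated value and counts as a hit. For the bond at the formyl carbon's old site, C4-C8 at the transition state, 2.26 Å, is longer than C2-C5, 1.89 Å.

The motion along the imaginary mode comes next. Of the stretching of the three forming and breaking bonds in the imaginary mode, C2-C5 makes up 46%, and of the stretching of the three forming and breaking bonds in the imaginary mode, C4-C8 makes up 12%. Of the stretching of the three forming and breaking bonds in the imaginary mode, C4-C2 makes up 42%.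

Electron counts complete the picture of the ring. Charges are IAO charges and bond orders are Wiberg bond orders in the IAO basis, at B3LYP-D3(BJ)/def2-SVP. The two ends of the bond at C8 start with C4 with a charge of -0.23 e at the reactant end of the path and C8 with a charge of -0.24 e. At the saddle point they carry C4 with a charge of -0.29 e at the transition state and C8 with a charge of -0.14 e. The ring bonds show a bond order of 0.44 for C4-C2, a bond order of 0.32 for C4-C8 and a bond order of 0.46 for C2-C5. The link between the two alkene carbons has a bond order of 1.20 for C5-C8. C4-C2 stands at 43% of its change in bond order, and C4-C8 stands at 68% of its change in bond order. C2-C5 stands at 51% of its change in bond order. At the transition state, C4-C8 is further along than C4-C2, and at the transition state, C2-C5 is less advanced than C4-C8. The same bond orders yield a synchronicity of 0.87 at the transition state. The three forming and breaking bonds have made 54% of their change in bond order on average at the transition state. The blind forecast that the transition state would be central holds: the transition state is central.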